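`C[C@H:8]1[N:3]=[N:2][CH2:7][CH:6]=[C:9]1F>>C/[CH:8]=[C:9](\F)[CH:6]=[CH2:7].[N:3]#[N:2]` and `C[C@@H:8]1[N:3]=[N:2][CH2:7][CH:6]=[C:9]1Cl>>C/[CH:8]=[C:9](\Cl)[CH:6]=[CH2:7].[N:3]#[N:2]`.

Taken from left to right as drawn, the one reaction is a retro-Diels-Alder loss of dinitrogen from a 3,6-dihydropyridazine to a diene and so is the other.

One group separates the two reactions: the fluoro member carries a fluorine atom on C9, and the chloro member carries a chlorine atom there. The left-hand side of each reaction is a six-membered ring of C8, N3, N2, C7, C6 and C9; the right-hand side is an open-chain diene and a molecule of dinitrogen. In both members, C8-N3 and C7-N2 break, and the ring is gone. N2-N3, a double bond on the left, is a triple bond on the right. C8-C9 and C6-C7, single on the left, are double bonds on the right, and C9-C6, double on the left, is a single bond there. The halogen atom stands on C9 on each side. On the left, C9 is next to C8, one end of the breaking bond C8-N3, and is bonded to neither nitrogen. On the right, C9 is an inner carbon of the diene, between C8 and C6.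

The same structures, those optimised in the gas phase, are used in both media; both reaction energies are defined alike: the difference between the separate, relaxed molecules of the two sides, with the left-hand side subtracted; a difference of 1.0 kcal/mol or less is too close to call; above that, the lower reaction energy is the more negative or less positive one; neither the kind of energy nor the level changes: each number is an electronic reaction energy at B3LYP-D3(BJ)/def2-SVP.

The reaction energies in the gas phase are -35.0 kcal/mol (the fluoro member) and -33.9 kcal/mol (the chloro member); the difference comes to 1.1 kcal/mol, and the lower value belongs to the fluoro member.

The fluoro member has a reaction energy of -31.9 kcal/mol in a conductor-like polarizable continuum model of acetonitrile, the chloro member one of -30.9 kcal/mol; neither is named as the lower, since 1.0 kcal/mol is too close to call.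

The difference, the chloro member's reaction energy less the fluoro member's, is itself a reaction energy: that of a formal exchange, the chloro member's reaction run forwards and the fluoro member's run backwards.

From the gas phase to the conductor-like model of acetonitrile, +3.1 kcal/mol is the shift of the fluoro member's reaction energy and +3.0 kcal/mol that of the chloro member's; the difference reads +1.1 kcal/mol in the gas phase and +1.0 kcal/mol in the conductor-like model of acetonitrile and so changes by 0.1 kcal/mol.

From 253 reactions of this class 315 pairs were formed and counted: 0.4 kcal/mol is the median size of a difference's change, 3.2 kcal/mol that of a reaction energy's shift; in eight pairs out of ten the change is 0.8 kcal/mol or less; ranking is possible in the gas phase for 240 pairs: in the conductor-like model of acetonitrile the ranking comes out the same in 221, opposite in 1, too close to call in 18; this pair is part of that count.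

In the case of one more pair from this class, the difference in the gas phase serves as the estimate in the conductor-like model of acetonitrile, to within 0.8 kcal/mol eight times out of ten; the ranking is kept in 221 of 240 ranked pairs; one reaction energy alone shifts by 3.2 kcal/mol in the median, at least double the 0.4 kcal/mol of a difference; whether the continuum model is right in itself, these counts do not say.

This pair: a change of 0.1 kcal/mol in the difference, within the 0.8 kcal/mol that covers eight pairs in ten; and a ranking is possible in the gas phase (the fluoro member lower) but not in the conductor-like model of acetonitrile.

How often such an estimate holds was counted on some computed cases of the class; for further cases it may hold less often.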